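`CC(C)[C:1]#[N+:7][O-:6].C[C:3](C1CC1)=[S:9]`

Two new bonds have to be made in this step, C1-S9 and O6-C3, and the reaction as drawn is `CC(C)[C:1]#[N+:7][O-:6].C[C:3](C1CC1)=[S:9]>>CC(C)[C:1]1=[N:7][O:6][C@@:3](C)(C2CC2)[S:9]1`. As drawn, from left to right, this step is a 1,3-dipolar cycloaddition of a nitrile oxide to a thiocarbonyl group. On the left, C1 carries an isopropyl group and is triply bonded to N7, which bears a formal positive charge. N7 is joined in turn to O6, which bears a formal negative charge. In the second partner, C3 carries a methyl group and a cyclopropyl ring and is doubly bonded to S9.

Of the bonds already present, S9-C3 drops to a single bond. C1-N7 is drawn triple on the left and double on the right. On the right, C1, N7, O6, C3 and S9 make up a ring of five atoms, and the formal charges on N7 and O6 are gone from the drawing. S9 ends up bonded to both C1 and C3, and O6 to both N7 and C3. C1 keeps its isopropyl group. C3 keeps its methyl group and its cyclopropyl ring and is a stereocentre in the drawn product, with four different groups around it. The three-membered ring stays intact as drawn, and so does the isopropyl group.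

Energies and distances along the way come from the calculation. One convention applies from here on: the setting, unless another is named: electronic energy, B3LYP-D3(BJ)/def2-SVP, the gas phase, with a barrier measured from the complex of the two partners. Bond orders are Wiberg bond orders in the IAO basis and charges are IAO charges.

The atoms to watch are C1 and S9 on one side, O6 and C3 on the other. Once 3% of the stretch of the path in which the bonds change lies behind, the electronic energy at B3LYP-D3(BJ)/def2-SVP in the gas phase has come to 5.3 kcal/mol above the complex of the two partners; C1-S9 measures 2.83 Å (bond order 0.05), O6-C3 measures 2.63 Å (0.06).

Where does the transition state lie? The transition state is reached at 37% of the stretch of the path in which the bonds change. How high does it stand? The climb comes out as a 9.7 kcal/mol barrier above the complex of the two partners, in electronic energy at B3LYP-D3(BJ)/def2-SVP in the gas phase. Beside it stands an 11.5 kcal/mol barrier above the complex of the two partners, in electronic energy at ωB97M-V/def2-TZVP//B3LYP-D3(BJ)/def2-SVP in the gas phase.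

How far have the two forming bonds come at that saddle point? Early or late is judged here by the bond orders: on average the two forming bonds have come 25% of their way at the transition state (early under 40%, late over 60%), which makes it early; the place on the way, in per cent of the stretch, is a second measure. The path has a single stage.

Beyond the transition state, the bonds to read are again C1-S9 and O6-C3. Once 50% of the stretch of the path in which the bonds change lies behind, the electronic energy at B3LYP-D3(BJ)/def2-SVP in the gas phase has come to 7.9 kcal/mol above the complex of the two partners; C1-S9 measures 2.31 Å (bond order 0.46), O6-C3 measures 2.15 Å (0.35). The path goes on beyond the point at 50% of that stretch: the energy there is still 35.8 kcal/mol above the minimum at the product end of the path. The step as a whole has a reaction energy that comes to -27.9 kcal/mol between the minima at the two ends of the path, in electronic energy at B3LYP-D3(BJ)/def2-SVP in the gas phase. For steps of this kind the more reliable ωB97M-V/def2-TZVP puts the reaction energy about 10 kcal/mol lower than B3LYP-D3(BJ)/def2-SVP does, which would make it about -38 kcal/mol for this step.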